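Student: Which bonds change in `N[C:5](N)([NH:7][CH3:1])[CH3:4]>>N[C-:5](N)[NH+:7]=[CH2:1].[CH4:4]`, and how high is the barrier of this step?

Tutor: Start with the bonds to be made and broken: C4-H1 forms, while C5-C4 and C1-H1 break. The steps classed with this one are steps that start from one molecule, taken from two public data sets and computed anew; they share one pattern of bonds with it: a carbon-hydrogen bond forms, a carbon-carbon bond breaks, a carbon-hydrogen bond breaks and a carbon-nitrogen single bond becomes a double bond. The sorting looks at the changing bonds and at which of them share an atom, at nothing beyond in the molecule; the members hold up to 10 non-hydrogen atoms.

Now the molecules. The reactant `[CH3:1][NH:7][C:5]([CH3:4])(N)N` is one open-chain, uncharged molecule. Its hub is C5, a saturated carbon with four neighbours: two amino groups, the methyl carbon C4 and the nitrogen N7. N7 bears one hydrogen and the methyl carbon C1, and H1 is one of the three hydrogens on C1. As drawn, C4 and C1 are joined through C5 and N7.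

The step starts from one molecule and ends in two. C4 and H1 end up together in methane, `C`. The other product is `[CH2:1]=[NH+:7][C-:5](N)N`. In it, C5 bears the two amino groups and N7 and carries a formal negative charge. N7 carries a formal positive charge and has a drawn double bond to C1, which is now a methylene end. This product is neutral as a whole.

In this class one molecule passes through the saddle point; its barriers here are measured from the minimum at the reactant end of the path, at B3LYP-D3(BJ)/def2-SVP, gas phase, on that level's own geometries and harmonic frequencies. The zero-point energy is the vibrational energy left at absolute zero; the saddle point's share less the starting point's is added to the electronic barrier. This step's barrier: 69.3 kcal/mol in electronic energy, 62.9 kcal/mol with zero-point energy; the correction is -6.4 kcal/mol. The class is counted over 69 steps: their median correction is -5.8 kcal/mol, and four in five of them fall between -6.5 kcal/mol and -4.4 kcal/mol; the step told here lies inside that range. With 5.8 kcal/mol taken off, the electronic barrier met the barrier with zero-point energy within 1.4 kcal/mol in at least four of five counted steps; the same serves for a further step of the class. For this step the median correction gives 63.5 kcal/mol, the computed barrier 62.9 kcal/mol: a gap of 0.6 kcal/mol, inside the margin.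

How often such an estimate holds was counted on some computed cases of the class; for further cases it may hold less often.

On the same geometries the more reliable ωB97M-V/def2-TZVP gives this step an electronic barrier of 77.9 kcal/mol.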